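`C[C@H:9]1[CH:8]=[C:6](C=O)[CH2:3][C:5]1=[O:4]>>C/[CH:9]=[CH:8]/[C:6](C=O)=[CH2:3].[C-:5]#[O+:4]`

`C[C@@H:9]1[CH:8]=[C:6](c2ccccc2Cl)[CH2:3][C:5]1=[O:4]>>C/[CH:9]=[CH:8]/[C:6](c1ccccc1Cl)=[CH2:3].[C-:5]#[O+:4]`

The pair shown is made of two reactions of a single class: each time, from left to right as drawn, a cheletropic loss of carbon monoxide from a cyclic ketone to a diene.

Same in both reactions: the left-hand side is a single molecule, a five-membered cyclic ketone with one double bond in the ring, and the right-hand side is two molecules, an open-chain diene and carbon monoxide. The atom labels are shared as well, so one account of the bonds does for both. Gone on the right: C9-C5 and C3-C5, the two ring bonds at the carbonyl carbon C5. Every bond of the right-hand side links atoms that are already bonded on the left. C9-C8 rises to a double bond and C6-C3 rises to a double bond, while C8-C6, the ring double bond of the left-hand side, drops to a single bond. C5-O4, drawn double on the left, is drawn triple on the right.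

The changed group: the formyl member has a formyl group on C6, and the 2-chlorophenyl member has a 2-chlorophenyl group on C6. On the left, the group stands on a ring carbon whose bonds change, with C3 lying between it and C5. On the right, the group stands on C6 as an inner carbon of the diene, bonded to C8 and C3.

Either member's reaction energy is a difference between the separate, relaxed molecules of the two sides: right-hand side less left-hand side; at neither level is a structure relaxed again: reactants and products stand as optimised at B3LYP-D3(BJ)/def2-SVP; gas phase and electronic energy are common to the four reaction energies; which member has the lower, that is the more negative, reaction energy is said only for differences above 1.0 kcal/mol.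

The reaction energies at B3LYP-D3(BJ)/def2-SVP are 28.5 kcal/mol (the formyl member) and 28.7 kcal/mol (the 2-chlorophenyl member); the two differ by 0.2 kcal/mol: too close to call.

For the reaction energy at B3LYP-D3(BJ)/def2-TZVP the calculation returns 22.8 kcal/mol for the formyl member and 21.7 kcal/mol for the 2-chlorophenyl member, so that the 2-chlorophenyl member lies 1.1 kcal/mol lower.

The difference, the 2-chlorophenyl member's reaction energy less the formyl member's, is itself a reaction energy: that of a formal exchange, the 2-chlorophenyl member's reaction run forwards and the formyl member's run backwards.

As the level changes, the formyl member's reaction energy shifts by -5.7 kcal/mol, the 2-chlorophenyl member's by -7.0 kcal/mol; that takes the difference from +0.2 kcal/mol to -1.1 kcal/mol: a change of 1.3 kcal/mol.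

In this class, where 320 pairs of 264 reactions are counted, this change of level shifts a reaction energy by 6.2 kcal/mol and the difference within a pair by 0.3 kcal/mol, median sizes; in eight pairs out of ten the difference changes by at most 0.7 kcal/mol; a lower member can be named at B3LYP-D3(BJ)/def2-SVP in 192 pairs: at B3LYP-D3(BJ)/def2-TZVP the same member is lower in 162, the other in 1, and the call is too close in 29; this pair is one of the pairs counted for the class.

If a pair is a new one of this class, the difference at B3LYP-D3(BJ)/def2-SVP is kept as the estimate at B3LYP-D3(BJ)/def2-TZVP, with 0.7 kcal/mol either way covering eight cases out of ten; in 162 of the 192 ranked pairs the lower member stays the same; for a single reaction energy the median shift is 6.2 kcal/mol: at least twice a difference's 0.3 kcal/mol; what is measured is the change of level, not the error of either level.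

For this pair the rule is off by 1.3 kcal/mol, a miss outside the 0.7 kcal/mol that covers eight pairs in ten; at B3LYP-D3(BJ)/def2-SVP no lower member can be named, while at B3LYP-D3(BJ)/def2-TZVP the 2-chlorophenyl member lies lower.

How often such an estimate holds was counted on some computed cases of the class; for further cases it may hold less often.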